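The structures in `O=C1CC[N+:4](=[CH2:1])[N-:5]1.COC(=O)OC[C:7]#[CH:9]>>COC(=O)OC[C:7]1=[CH:9][N:5]2C(=O)CC[N:4]2[CH2:1]1` place a carbonyl group next to N5: the five-membered ring of the left-hand molecule holds N4, N5, the carbonyl carbon and two methylene groups. N5 carries the formal negative charge and is bonded to N4 and to that carbonyl carbon. N4 carries the formal positive charge and stands in a double bond to C1, a methylene end outside the ring. On the other molecule, C9 is the terminal carbon of the triple bond and bears a hydrogen, while C7 bears a methylene group linked through oxygen to a methyl carbonate group. Two bonds must form: C1-C7 joins the methylene end to the substituted alkyne carbon, and N5-C9 joins the negatively charged nitrogen to the terminal carbon. C1-N4 drops to a single bond. The triple bond C7-C9 stands as a double bond in the product, where C1, N4, N5, C9 and C7 make up a new five-membered ring that shares N4 and N5 with the old ring. The product carries no formal charges. As drawn, from left to right, this step is a 1,3-dipolar cycloaddition of an azomethine imine to an alkyne.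

The saddle point of this step and the minima on both sides were optimised at B3LYP-D3(BJ)/def2-SVP in the gas phase. Every other level is a single point on those structures. How high is the barrier, and how far does that number differ from one level to another? Unless something else is named, barriers are counted from the separated molecules and given in electronic energy, in the gas phase, at B3LYP-D3(BJ)/def2-SVP. For a change of basis set alone, with B3LYP-D3(BJ)/def2-SVP as the reference, B3LYP-D3(BJ)/def2-TZVP//B3LYP-D3(BJ)/def2-SVP gives a barrier, counted from the separated molecules, that is 5.4 kcal/mol higher, in electronic energy in the gas phase. For a change of functional alone, with B3LYP-D3(BJ)/def2-SVP as the reference, ωB97X-D/def2-SVP//B3LYP-D3(BJ)/def2-SVP gives a barrier, counted from the separated molecules, that is 2.4 kcal/mol higher, in electronic energy in the gas phase. For the barriers themselves, one set of structures, the saddle point and the minima on both sides as optimised at B3LYP-D3(BJ)/def2-SVP, gives a barrier in electronic energy above the separated molecules in the gas phase of 2.7 kcal/mol at B3LYP-D3(BJ)/def2-SVP, 8.1 kcal/mol at B3LYP-D3(BJ)/def2-TZVP and 5.1 kcal/mol at ωB97X-D/def2-SVP.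

What energy separates the two sides of the step at these levels? In the same order, starting from the level of the geometry, the step has a reaction energy of -64.5 kcal/mol at B3LYP-D3(BJ)/def2-SVP in the gas phase, in electronic energy, between the separate, relaxed molecules of the two sides. Next stands a reaction energy of -54.8 kcal/mol at B3LYP-D3(BJ)/def2-TZVP//B3LYP-D3(BJ)/def2-SVP in the gas phase, in electronic energy, between the separate, relaxed molecules of the two sides. The third entry is a reaction energy of -71.1 kcal/mol at ωB97X-D/def2-SVP//B3LYP-D3(BJ)/def2-SVP in the gas phase, in electronic energy, between the separate, relaxed molecules of the two sides.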